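`CCC(=O)[C@@H:6]([O:7][CH:4]=[CH2:8])[CH:5]=[CH2:1]`

Two bonds carry this step. C8-C1 forms between the two terminal methylene carbons, and O7-C6 breaks at the carbon that bears the propanoyl group. The reactant is `CCC(=O)[C@@H:6]([O:7][CH:4]=[CH2:8])[CH:5]=[CH2:1]`: O7 links the vinyl group C4, C8 to C6, and C6 holds the second vinyl group C5, C1.

What becomes of the bonds in between? As drawn, C4-O7 rises to a double bond and C8-C4 drops to a single bond, which turns the vinyl ether end into an aldehyde. C6-C5 rises to a double bond and C5-C1 drops to a single bond, so the new alkene stands next to the ketone. The product is `CCC(=O)/[CH:6]=[CH:5]/[CH2:1][CH2:8][CH:4]=[O:7]`.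

What shape does the saddle point take? There the reacting atoms C1, C5, C6, O7, C4 and C8 form a ring of six atoms, found as a chair, with the propanoyl carbonyl group s-cis to the forming C6-C5 double bond. The saddle point and the minima on both sides were optimised at B3LYP-D3(BJ)/def2-SVP in the gas phase; every other level named below is a single point on those structures.

How high is the climb, and how does its value depend on the level that is asked? A convention has to stand in front of any answer: barriers are counted from the reactant at its lowest located minimum; unless something else is named they are given in electronic energy, in the gas phase, at B3LYP-D3(BJ)/def2-SVP.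

Three other levels were applied. Which way does each of them shift the barrier, and by how much? The level taken up at the start keeps the basis set and leaves out the dispersion correction: in electronic energy in the gas phase, the change from B3LYP-D3(BJ)/def2-SVP to B3LYP/def2-SVP//B3LYP-D3(BJ)/def2-SVP moves the barrier, counted from the reactant at its lowest located minimum, by 0.7 kcal/mol, which counts as about the same.

What does an exchange of the basis set alone do? Here the calculation finds that, in electronic energy in the gas phase, the change from B3LYP-D3(BJ)/def2-SVP to B3LYP-D3(BJ)/6-31G(d)//B3LYP-D3(BJ)/def2-SVP lowers the barrier, counted from the reactant at its lowest located minimum, by 1.6 kcal/mol.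

And what if both parts of the level's name are exchanged? For this case, in electronic energy in the gas phase, the change from B3LYP-D3(BJ)/def2-SVP to M06-2X/6-311+G(d,p)//B3LYP-D3(BJ)/def2-SVP raises the barrier, counted from the reactant at its lowest located minimum, by 7.5 kcal/mol.

With the shifts told, which barriers stand behind them? In the same order of levels, keeping the structures of the saddle point and of the minima on both sides as B3LYP-D3(BJ)/def2-SVP gave them, the barrier in electronic energy above the reactant at its lowest located minimum in the gas phase is 26.0 kcal/mol at B3LYP-D3(BJ)/def2-SVP, 26.7 kcal/mol at B3LYP/def2-SVP, 24.4 kcal/mol at B3LYP-D3(BJ)/6-31G(d) and 33.5 kcal/mol at M06-2X/6-311+G(d,p).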